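The step is drawn as `c1(cccc2ccccc21)[C@@](O)(c1c(OC)c(OC)c(cc1)OC)C[CH:9]=[CH2:5].[O-:6][N+:1]#[C:4]C1CCCCC1>>[N:1]1[O:6][C@H:9](C[C@@](c2c(OC)c(OC)c(OC)cc2)(O)c2c3c(ccc2)cccc3)[CH2:5][C:4]=1C1CCCCC1`. In the alkene of the substrate, C5 is a terminal methylene bearing two hydrogens, and C9 bears one hydrogen and a methylene link to the carbinol carbon. That carbinol carbon holds a hydroxyl group, a trimethoxyphenyl ring and a naphthyl ring, none of them bonded directly to C9 or C5. In the cyclohexyl nitrile oxide, C4 carries the cyclohexyl ring and is triple-bonded to N1, and N1 is bonded to O6, with a positive formal charge on N1 and a negative one on O6. This is a cycloaddition of a nitrile oxide to a terminal alkene. Between the two sides as drawn, C5-C4 and C9-O6 form, and C5-C9 falls to a single bond. C4-N1 is drawn as a double bond in the product. The product holds a new five-membered ring. Both energies and geometries stem from a neural network potential, OrbMol v2. The potential approximates ωB97M-V with def2-TZVPD. Energies and geometries both include a correction from a small network trained on related steps at the potential's target DFT level.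

What separates C5 from C4, and C9 from O6, at the transition state? The optimised structure has 2.16 Å for C5-C4 and 2.32 Å for C9-O6 in the transition structure. The ring of the product shows a C5-C4 distance of 1.50 Å at the path's end and a C9-O6 distance of 1.45 Å at the path's end. In what comes next, GFN2-xTB supplied the Wiberg bond orders and the charges. How far has each bond changed at the saddle point? The two new bonds appear as C5-C4 with a bond order of 0.27 in the transition structure and C9-O6 with a bond order of 0.18. Within the partners, the computation gives C5-C9 with a bond order of 1.70, C4-N1 with a bond order of 2.11 and N1-O6 with a bond order of 1.35. Which partner gives up charge, and which receives it? The substrate has given up electron density at the transition state, and the cyclohexyl nitrile oxide has taken up electron density at the saddle point.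

How high is the barrier, and what energy separates the two sides? Energies are gas-phase electronic energy, counted from the separated molecules. The calculation finds a barrier of 13.2 kcal/mol. For the step as a whole, it finds a reaction energy that comes to -49.7 kcal/mol between the separate, relaxed molecules of both sides. A single starting conformer stands behind the barrier.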